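Let us put on the board what the forecaster could see, and what not. It had the drawn structures, the bonds that change, and the question; it had no number of the calculation. The reactant is `O=[C:6]1[O:3][C@@H:1]([CH3:8])[CH2:4][NH:7]1`, a ring of five atoms. Going round it we read O3, C1, C4, N7 and C6. C6 carries a carbonyl oxygen outside the ring, and C1 carries the methyl carbon C8. On the product side stand `[O:3]=[CH:1][CH2:4][CH3:8]` and `O=[C:6]=[NH:7]`.

We read the changes off the drawings. C4-N7 breaks and C6-O3 breaks, so the ring opens at two places, and C6 and N7 stay bonded to one another. C8-C1 breaks and C8-C4 forms, so the methyl group sits on the neighbouring carbon in the product. C1-O3 rises to a double bond, and N7-C6 rises to a double bond. The reacting atoms C8, C1, O3, C6, N7 and C4 make up a ring of six atoms at the transition state.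

Now the forecast. The forecaster reasoned that the step joins a shift of a methyl group between neighbouring carbons to a fragmentation of the ring. It thought a methyl group a poor migrating group, since in the forecaster's view it has neither a lone pair nor a pi system to stabilise a bridged arrangement. The forecaster argued that the gains from the two new double bonds would arrive only late, while the cost of stretching three single bonds and of bridging the methyl group would be paid early. The forecaster concluded that the barrier should stand above that of ordinary pericyclic fragmentations. For the geometry, it expected the methyl carbon to bridge C1 and C4 almost symmetrically, with the breaking bond expected to be slightly the shorter of the two. The forecaster judged that such a bridge should go with a central transition state.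

That is the expectation; next we write up the calculation.

The data set of Grambow, Pattanaik and Green gives the saddle point and the energies at B97-D3/def2-mSVP: electronic energies in the gas phase, each side as the set optimised it, the molecules of a side together as one complex. Ours, at B3LYP-D3(BJ)/def2-SVP on the set's geometries, are the bond orders (Wiberg, IAO basis), the IAO charges and any energy named at that level. The set checked that the motion of the imaginary mode fits the bonds that change, and it reports no path followed down from the saddle point.

We begin with the geometry of the saddle point, where the calculation gives lengths of 2.10 Å for C8-C4 and 2.01 Å for C8-C1 and 1.84 Å for C6-O3 and 2.13 Å for C4-N7 at the transition state. For the methyl carbon we set the reactant beside this: the calculation gives a C8-C1 distance of 1.52 Å in the reactant. The new bond we set against the other side, where there is a C8-C4 distance of 1.55 Å in the products' complex. On the two contacts of the bridging carbon: C8-C1 at the transition state, 2.01 Å, is shorter than C8-C4, 2.10 Å.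

The bond orders describe the same picture. The calculation gives C8-C4 with a bond order of 0.40 at the transition state and C8-C1 with a bond order of 0.44. For the two ring bonds that break: the bond order of C6-O3 at the transition state, 0.42, is larger than that of C4-N7, 0.29. For the remaining two bonds on our list the calculation gives C1-O3 with a bond order of 1.35 at the transition state and N7-C6 with a bond order of 1.60.

How far has each bond changed at the saddle point? On the methyl carbon: C8-C4 stands at 39% of its change in bond order, and C8-C1 stands at 58% of its change in bond order. On the ring bonds: C6-O3 stands at 59% of its change in bond order, and C4-N7 stands at 71% of its change in bond order. On the average: the four forming and breaking bonds have made 57% of their change in bond order on average. The calculation also gives a synchronicity of 0.90 at the transition state and a single imaginary frequency of 700i cm-1.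

A word on the charges. Nitrogen appears as N7 with a charge of -0.37 e in the reactant and as N7 with a charge of -0.54 e at the transition state. The migrating carbon appears as C8 with a charge of -0.40 e in the reactant and as C8 with a charge of -0.43 e at the transition state.

Now the energies. The calculation gives a barrier above the reactant that comes to 89.0 kcal/mol. For the two sides it gives a reaction energy of 11.3 kcal/mol. For the way back it gives a reverse barrier of 77.7 kcal/mol above the products' complex.

We close with the verdicts, item by item. On the forming bond: the blind forecast of 2.10 Å for C8-C4 at the transition state was exactly right, which counts as a hit. On the breaking bond at the methyl carbon: the forecast of 2.00 Å for C8-C1 was 0.01 Å too short, which counts as a hit. On the position of the saddle point: the blind forecast that the transition state would be central holds: the saddle point is central. On the height: the blind forecast of 78.0 kcal/mol for the barrier was 11.0 kcal/mol too low.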